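`C/[N:9]=[CH:2]\C.C[N:1](C)[C:6]#N`

Here you have a ring of four reacting atoms at the saddle point, N1, C2, N9 and C6, and you read those atoms off this reaction: `C/[N:9]=[CH:2]\C.C[N:1](C)[C:6]#N>>C[N:9]([C:6]#N)[C@H:2](C)[N:1](C)C`. The steps of one class all share one pattern of changing bonds between the same elements; in this step two carbon-nitrogen bonds form, a carbon-nitrogen bond breaks and a carbon-nitrogen double bond becomes a single bond; the members are steps that start from two molecules, taken from a public data set and computed anew. The class takes in which changing bonds share an atom and leaves out all else in a structure; in size the members go up to 10 non-hydrogen atoms. What are the two molecules? The one on the left, `C/[N:9]=[CH:2]\C`, is an imine: N9 carries a methyl group and a double bond to C2, and C2 carries a methyl group and a hydrogen. The other, `C[N:1](C)[C:6]#N`, is dimethylcyanamide: N1 carries two methyl groups and the cyano group, whose carbon C6 has a triple bond to the unlabelled nitrogen. Which bonds change? N1-C6 breaks, the bond between the amine nitrogen and the cyano carbon. N1-C2 forms, joining the amine nitrogen to the imine carbon. C6-N9 forms, joining the cyano carbon to the imine nitrogen. C2-N9 drops to a single bond. And what is new in the product, `C[N:9]([C:6]#N)[C@H:2](C)[N:1](C)C`? C2 now bears four different groups, namely a hydrogen, a methyl group, the dimethylamino group through N1, and N9, and the drawing gives this centre one definite configuration. N9 now bears the cyano group beside its methyl group and C2. In this class two molecules meet at the saddle point; level, geometries and harmonic frequencies: B3LYP-D3(BJ)/def2-SVP; ideal gases, 298.15 K, 1 atm each; barriers count from the separated molecules. To reach a free energy of activation the electronic barrier is corrected for zero-point energy, for thermal enthalpy and, through minus the temperature times its change, for entropy. In free energy the barrier of this step reads 56.2 kcal/mol, in electronic energy 41.8 kcal/mol: they differ by the correction, +14.4 kcal/mol. +14.3 kcal/mol is the entropy term by itself: where two molecules moved and turned freely, one unit does so at the saddle point, and the rest has become vibration. Four in five of 102 counted steps of the class show a correction from +12.0 kcal/mol to +15.1 kcal/mol, median +13.9 kcal/mol; this step's correction lies inside that range. With only the electronic barrier of a further step in hand: add 13.9 kcal/mol, keep 1.9 kcal/mol as margin; at least four of five counted steps lay inside. The rule's answer for this step is 55.7 kcal/mol, the calculated barrier 56.2 kcal/mol; they part by 0.5 kcal/mol: inside the margin.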